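`O=[C:8]([N:2]=[N+:1]=[N-:5])[CH2:3]CC(F)(F)F`

What sits on the reacting atoms? C8 is a carbonyl carbon with two substituents: the azide chain, attached through N2 and running on to N1 and N5, and the methylene carbon C3. From C3 a second methylene leads to the trifluoromethyl group. In the azide chain, N1 bears the positive formal charge and N5 the negative one.

The step as drawn is `O=[C:8]([N:2]=[N+:1]=[N-:5])[CH2:3]CC(F)(F)F>>[N:5]#[N:1].O=[C:8]=[N:2][CH2:3]CC(F)(F)F`.

As drawn, from left to right, this step is a Curtius rearrangement.

Which bonds have to change? Comparing the two sides, C3-N2 forms, C3-C8 breaks, N2-N1 breaks, C8-N2 rises to a double bond and N1-N5 rises to a triple bond. N1 and N5 leave as the nitrogen molecule.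

The saddle point and the minima on both sides were optimised at B3LYP-D3(BJ)/def2-SVP, and each other level here is a single point on those geometries. Two things have to be known. How high is the saddle point above the reactant, and how much energy separates the two sides? A careful reader then asks a third thing: how far do those numbers differ from level to level?

Barriers are counted from the reactant at its lowest located minimum; unless something else is named they are given in electronic energy, in the gas phase, at B3LYP-D3(BJ)/def2-SVP.

The calculation finds a barrier of 37.0 kcal/mol in electronic energy above the reactant at its lowest located minimum at B3LYP-D3(BJ)/def2-SVP in the gas phase. For the two sides of the step it brings a reaction energy of -42.4 kcal/mol in electronic energy between the separate, relaxed molecules of the two sides at B3LYP-D3(BJ)/def2-SVP in the gas phase.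

What do the same geometries return at the first of the other levels? On those geometries there is a barrier of 36.8 kcal/mol in electronic energy above the reactant at its lowest located minimum at B3LYP/def2-SVP//B3LYP-D3(BJ)/def2-SVP in the gas phase, and for the two sides a reaction energy of -44.6 kcal/mol in electronic energy between the separate, relaxed molecules of the two sides at B3LYP/def2-SVP//B3LYP-D3(BJ)/def2-SVP in the gas phase. Going from B3LYP-D3(BJ)/def2-SVP to B3LYP/def2-SVP//B3LYP-D3(BJ)/def2-SVP, in electronic energy in the gas phase, moves the barrier, counted from the reactant at its lowest located minimum, by 0.2 kcal/mol, which counts as about the same.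

The basis set can stay while the functional changes. What comes then? Here the saddle point stands at a barrier of 42.4 kcal/mol in electronic energy above the reactant at its lowest located minimum at PBE0-D3(BJ)/def2-SVP//B3LYP-D3(BJ)/def2-SVP in the gas phase, beside a reaction energy of -37.9 kcal/mol in electronic energy between the separate, relaxed molecules of the two sides at PBE0-D3(BJ)/def2-SVP//B3LYP-D3(BJ)/def2-SVP in the gas phase. Going from B3LYP-D3(BJ)/def2-SVP to PBE0-D3(BJ)/def2-SVP//B3LYP-D3(BJ)/def2-SVP, in electronic energy in the gas phase, raises the barrier, counted from the reactant at its lowest located minimum, by 5.4 kcal/mol.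

Now functional and basis set both change. How high is the saddle point then? The answer is a barrier of 33.5 kcal/mol in electronic energy above the reactant at its lowest located minimum at M06-2X/6-31G(d)//B3LYP-D3(BJ)/def2-SVP in the gas phase, with a reaction energy of -47.6 kcal/mol in electronic energy between the separate, relaxed molecules of the two sides at M06-2X/6-31G(d)//B3LYP-D3(BJ)/def2-SVP in the gas phase. Going from B3LYP-D3(BJ)/def2-SVP to M06-2X/6-31G(d)//B3LYP-D3(BJ)/def2-SVP, in electronic energy in the gas phase, lowers the barrier, counted from the reactant at its lowest located minimum, by 3.5 kcal/mol.

Two further levels remain to be checked, each with its own basis set. What does the next one return? On the same geometries there is a barrier of 32.6 kcal/mol in electronic energy above the reactant at its lowest located minimum at ωB97X-D/6-311+G(d,p)//B3LYP-D3(BJ)/def2-SVP in the gas phase, and the two sides are separated by a reaction energy of -48.2 kcal/mol in electronic energy between the separate, relaxed molecules of the two sides at ωB97X-D/6-311+G(d,p)//B3LYP-D3(BJ)/def2-SVP in the gas phase. Going from B3LYP-D3(BJ)/def2-SVP to ωB97X-D/6-311+G(d,p)//B3LYP-D3(BJ)/def2-SVP, in electronic energy in the gas phase, lowers the barrier, counted from the reactant at its lowest located minimum, by 4.4 kcal/mol.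

That leaves one level. What does it return for the same structures? Its numbers are a barrier of 28.2 kcal/mol in electronic energy above the reactant at its lowest located minimum at ωB97M-V/def2-TZVP//B3LYP-D3(BJ)/def2-SVP in the gas phase and a reaction energy of -50.5 kcal/mol in electronic energy between the separate, relaxed molecules of the two sides at ωB97M-V/def2-TZVP//B3LYP-D3(BJ)/def2-SVP in the gas phase. Going from B3LYP-D3(BJ)/def2-SVP to ωB97M-V/def2-TZVP//B3LYP-D3(BJ)/def2-SVP, in electronic energy in the gas phase, lowers the barrier, counted from the reactant at its lowest located minimum, by 8.7 kcal/mol.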